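`COC(OC)C(C)(C)[c:7]1[n:6][s:2][c:4](=O)[o:9]1>>COC(OC)C(C)(C)[C:7]#[N+:6][S-:2].O=[C:4]=[O:9]`

`CC(=O)C(C)(C)[c:7]1[n:6][s:2][c:4](=O)[o:9]1>>CC(=O)C(C)(C)[C:7]#[N+:6][S-:2].O=[C:4]=[O:9]`

Each of the two reactions drawn here, read from left to right, is a loss of carbon dioxide from a 1,3,4-oxathiazol-2-one to a nitrile sulfide.

Single change between the two structures: the dimethoxymethyl member has a dimethoxymethyl group where the acetyl member has an acetyl group. The dimethoxymethyl group is a carbon bearing one hydrogen and two methoxy groups; the acetyl group is a carbonyl carbon bearing a methyl group. The rest of the two molecules is identical. In each reactant the changed group is bonded to an unlabelled quaternary carbon, which also carries two methyl groups and is bonded to the ring at C7. So the changed group is on no reacting atom and next to none: one carbon stands between it and C7.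

The ring is five-membered. Going round from C7, the ring atoms are N6, S2, C4 and O9, and O9 closes back onto C7. C4 also carries a carbonyl oxygen outside the ring.

Two ring bonds break in both reactions, C7-O9 and S2-C4, and no new bond between separate atoms forms. C4-O9 rises to a double bond, and C7-N6 is drawn as a triple bond in the product. One product is carbon dioxide, built from C4, O9 and the carbonyl oxygen. The other is the nitrile sulfide, a chain of C7, N6 and S2 with a formal plus charge on N6 and a formal minus charge on S2; C7 keeps the quaternary carbon and the changed group.

The geometries come from the gas phase for both media; at 1.0 kcal/mol or less a gap counts as too close to call; every barrier below is an electronic energy at B3LYP-D3(BJ)/def2-SVP; a barrier means, for both members, the height above the reactant at its lowest located minimum.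

The barriers in the gas phase are 30.0 kcal/mol for the dimethoxymethyl member and 32.1 kcal/mol for the acetyl member: the two lie 2.1 kcal/mol apart, and the dimethoxymethyl member has the lower barrier.

In a conductor-like polarizable continuum model of toluene the barrier is 29.7 kcal/mol for the dimethoxymethyl member and 31.3 kcal/mol for the acetyl member; the dimethoxymethyl member's is the lower by 1.6 kcal/mol.

With the change of medium the dimethoxymethyl member's barrier moves by -0.3 kcal/mol and the acetyl member's by -0.8 kcal/mol; taken as the acetyl member's barrier less the dimethoxymethyl member's, the gap is +2.1 kcal/mol in the gas phase and +1.6 kcal/mol in the conductor-like model of toluene, a move of 0.5 kcal/mol.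

With 189 pairs of 157 reactions of this class counted, the median size of a barrier's move is 0.5 kcal/mol, that of a gap's move 0.3 kcal/mol; 0.6 kcal/mol or less is the move of eight gaps in ten; of the 73 pairs whose gap is called in the gas phase, the order in the conductor-like model of toluene is the same in 63, the reverse in none and too close to call in 10; this pair is among those counted.

If a further pair of this class is in question, the estimate of the gap in the conductor-like model of toluene is the gap in the gas phase, to within 0.6 kcal/mol in eight cases of ten; a barrier by itself moves by 0.5 kcal/mol in the median, more than a gap (0.3 kcal/mol) but less than twice as far; none of these numbers says how accurate the continuum model is.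

Here the gap moves by 0.5 kcal/mol, which is within the allowance of 0.6 kcal/mol; and the order stands: the lower barrier is the dimethoxymethyl member's in the gas phase and in the conductor-like model of toluene.

How often such an estimate holds was counted on some computed cases of the class; for further cases it may hold less often.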